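Take the bonds to be made and broken by their atom labels, and read them from `NC[C:7](=O)[CH2:4][CH3:2]>>NC[CH:7]=O.[CH2:2]=[CH2:4]`. What changes in this step is this: a carbon-hydrogen bond forms, a carbon-carbon bond breaks, a carbon-hydrogen bond breaks and a carbon-carbon single bond becomes a double bond; the class of this step holds steps that start from one molecule, taken from two public data sets and computed anew, that share one pattern of such changes with it. Of a structure only the changing bonds, and which of them have an atom in common, decide on membership; 10 non-hydrogen atoms is the largest member's size. Which bonds are they, then? C7-H2 forms, while C2-H2 and C4-C7 break, and C4-C2 rises to a double bond. What are you starting from? The reactant is an uncharged, open-chain amino ketone. C7 is its carbonyl carbon, and it carries a doubly bonded oxygen, an aminomethyl group and an ethyl group. Follow that ethyl group outward and you meet the methylene carbon C4, with two hydrogens, and then the methyl carbon C2, with three. H2 is one of those three, and C4 is the only heavy neighbour of C2. Where does H2 have to go? It has to go to C7, the atom to which C4 is bonded in the reactant. What do you get? One molecule gives two. C4 and C2 leave as ethene, each now a methylene end of the new double bond. The other product is an amino aldehyde, with the former H2 on C7 where the ethyl group stood. At the saddle point, C7, C4, C2 and H2 form a ring of four atoms. Electronic energies in the gas phase, barriers from the minimum at the reactant end of the path; both levels on geometries from B3LYP-D3(BJ)/def2-SVP. At B3LYP/def2-SVP this step's barrier is 80.0 kcal/mol, at B3LYP-D3(BJ)/def2-SVP 79.4 kcal/mol: a move by -0.6 kcal/mol. The class's own record, 309 steps computed alike: a median move of -0.2 kcal/mol, eight of ten from -0.6 kcal/mol to +0.3 kcal/mol: this step lies at the lower edge of that span. In the median the class hardly moves, by -0.2 kcal/mol: what matters is the allowance; for a next step of this class computed alike, add the class's median to its barrier at B3LYP/def2-SVP and allow 0.5 kcal/mol either way for the barrier at B3LYP-D3(BJ)/def2-SVP: eight of ten or more of the counted steps lay inside. If nothing is added, this step's barrier at B3LYP/def2-SVP is 0.6 kcal/mol off the one at B3LYP-D3(BJ)/def2-SVP; adding the median gives 79.8 kcal/mol and leaves 0.4 kcal/mol: within the allowance. This step is one of the 309 steps counted.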